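Which groups sit on the reacting atoms of `Fc1c(F)c(F)c(C[S:5][O:6][CH2:1][C:3]#[CH:9])c(F)c1F>>Fc1c(F)c(F)c(C[S@@:5]([CH:9]=[C:3]=[CH2:1])=[O:6])c(F)c1F`? On the left, S5 carries a pentafluorobenzyl group through its methylene carbon, and its other neighbour is O6. O6 is bonded to the methylene carbon C1, C1 to the alkyne carbon C3, and C3 to the terminal alkyne carbon C9, which bears one hydrogen. The benzene ring of the pentafluorobenzyl group has six carbons, five of them bearing fluorine and the sixth bearing the methylene carbon. That methylene carbon stays on sulfur on both sides of the arrow. Neither side is drawn with a formal charge.

As drawn, from left to right, this step is a [2,3]-sigmatropic rearrangement of a propargylic sulfenate to an allenyl sulfoxide.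

Which bonds change, and between which atoms? One bond forms: C9-S5 joins the terminal alkyne carbon to sulfur. One bond breaks: C1-O6, the link from the propargylic methylene carbon to oxygen. Three further bonds change their order and neither form nor break. C3-C1 rises to a double bond. O6-S5 rises to a double bond. C9-C3, drawn as a triple bond on the left, drops to a double bond.

What shape do the reacting atoms take at the saddle point? The five atoms S5, O6, C1, C3 and C9 form a ring of five atoms there, and both C9-S5 and C1-O6 belong to that ring.

What is new in the product? The chain C9, C3, C1 is now an allene with a terminal methylene at C1, and it is tied to sulfur through C9. S5 bears O6 as a sulfoxide oxygen and is drawn with a defined configuration.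

On geometries from B3LYP-D3(BJ)/def2-SVP throughout: electronic energies in the gas phase, with barriers from the reactant at its lowest located minimum. This step's barrier reads 21.0 kcal/mol at B3LYP-D3(BJ)/def2-SVP and 23.6 kcal/mol at ωB97M-V/def2-TZVP, a move by +2.6 kcal/mol. Among the 65 steps of its class computed alike the median move is +1.4 kcal/mol; between 0.0 kcal/mol and +2.8 kcal/mol lie eight of ten: this step lies inside that span. Add the class's median to a barrier at B3LYP-D3(BJ)/def2-SVP: in eight of ten or more of these steps the sum lay within 1.4 kcal/mol of the barrier at ωB97M-V/def2-TZVP; on a next step of the class allow for as much. For this step too the sum came within the allowance: 22.4 kcal/mol, 1.2 kcal/mol from its barrier at ωB97M-V/def2-TZVP; taken as it is, the barrier at B3LYP-D3(BJ)/def2-SVP misses that at ωB97M-V/def2-TZVP by 2.6 kcal/mol; this step is itself among the 65 steps counted.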